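Two bonds have to be made and two broken in `Brc1ccc([CH2:4][OH:6])cc1.C1C[C:9](=[O:8])C1>>Brc1ccc([CH:4]=[O:6])cc1.C1C[CH:9]([OH:8])C1`: H4-C9 and H6-O8 form, while H4-C4 and O6-H6 break. As drawn, from left to right, this step is an uncatalysed transfer of two hydrogens from an alcohol to a carbonyl group. On the left stand the alcohol `[OH:6][CH2:4]c1ccc(Br)cc1`, with bromine on the ring opposite the carbon C4 that carries the hydroxyl group, and the four-membered ketone `[O:8]=[C:9]1CCC1`, with its carbonyl carbon C9. On the right stand the aldehyde `[O:6]=[CH:4]c1ccc(Br)cc1` and the four-membered alcohol `[OH:8][CH:9]1CCC1`. So H4 travels from C4 to C9, H6 travels from O6 to O8, C4-O6 rises to a double bond and C9-O8 drops to a single bond.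

That much I can read off the drawing. The drawing says nothing about height, and a barrier in a paper always comes with a level attached. The saddle point and the minima on both sides were optimised at B3LYP-D3(BJ)/def2-SVP in the gas phase, and every other level here is a single point on those geometries. How high does the saddle point stand above the separated molecules? How far does that figure differ from one level to another, with the structures left as they are? Energies are given in electronic energy at B3LYP-D3(BJ)/def2-SVP in the gas phase and a barrier is counted from the separated molecules, unless something else is named.

Take the shifts before the heights, with the geometry's own level as the reference each time. One single point swaps in another functional and another basis set: in electronic energy in the gas phase, the change from B3LYP-D3(BJ)/def2-SVP to M06-2X/6-31G(d)//B3LYP-D3(BJ)/def2-SVP raises the barrier, counted from the separated molecules, by 7.3 kcal/mol. Two further single points use one other functional with two basis sets. With the basis set of the geometry's own level, in electronic energy in the gas phase, the change from B3LYP-D3(BJ)/def2-SVP to PBE0-D3(BJ)/def2-SVP//B3LYP-D3(BJ)/def2-SVP lowers the barrier, counted from the separated molecules, by 2.0 kcal/mol. With the other basis set, in electronic energy in the gas phase, the change from B3LYP-D3(BJ)/def2-SVP to PBE0-D3(BJ)/def2-TZVP//B3LYP-D3(BJ)/def2-SVP raises the barrier, counted from the separated molecules, by 1.6 kcal/mol.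

Now for the heights themselves, in that same order behind the reference: the barrier in electronic energy above the separated molecules in the gas phase, always with the saddle point and the minima on both sides as optimised at B3LYP-D3(BJ)/def2-SVP, comes to 18.9 kcal/mol at B3LYP-D3(BJ)/def2-SVP, 26.2 kcal/mol at M06-2X/6-31G(d), 16.9 kcal/mol at PBE0-D3(BJ)/def2-SVP and 20.5 kcal/mol at PBE0-D3(BJ)/def2-TZVP.

That leaves the two sides of the equation. Each side holds one alcohol and one carbonyl compound. For the geometry's own level the step carries a reaction energy of 0.7 kcal/mol at B3LYP-D3(BJ)/def2-SVP in the gas phase, in electronic energy, between the separate, relaxed molecules of the two sides. Taking the levels in the same order, the first single point brings a reaction energy of 1.1 kcal/mol at M06-2X/6-31G(d)//B3LYP-D3(BJ)/def2-SVP in the gas phase, in electronic energy, between the separate, relaxed molecules of the two sides. The second brings a reaction energy of 1.2 kcal/mol at PBE0-D3(BJ)/def2-SVP//B3LYP-D3(BJ)/def2-SVP in the gas phase, in electronic energy, between the separate, relaxed molecules of the two sides. The third brings a reaction energy of 1.5 kcal/mol at PBE0-D3(BJ)/def2-TZVP//B3LYP-D3(BJ)/def2-SVP in the gas phase, in electronic energy, between the separate, relaxed molecules of the two sides. Outside that comparison, ωB97M-V/def2-TZVP, which benchmarks usually find more accurate, gives this step a barrier of 28.2 kcal/mol on the same geometries.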